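`COC[C:9]1=[CH:1][C:2](=O)[C@H:5]1[Si](C)(C)C`

C2-C5 has to break, and it is the one bond that does. Around it the skeleton reorganises: C2-C1 rises to a double bond, C9-C5 rises to a double bond, and C1-C9 drops to a single bond. The starting material of the methoxymethyl member, `COC[C:9]1=[CH:1][C:2](=O)[C@H:5]1[Si](C)(C)C`, is a four-membered ring bearing a ketone and a trimethylsilyl group, and opening that ring gives the ketene `COC/C(C=C=O)=C/[Si](C)(C)C`.

The one change lies on C9, which carries a methoxymethyl group in one member and an acetyl group in the other, `CC(=O)[C:9]1=[CH:1][C:2](=O)[C@@H:5]1[Si](C)(C)C`. C9 is bonded directly to C5, an end of the breaking bond, and two of the bonds that change their order, C9-C5 and C1-C9, meet at C9. The varied group therefore sits on a reacting atom, next to the bond that breaks.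

What does exchanging one group for the other do to the barrier? Does C2-C5 look different at the saddle point? What happens to the charge on C5, and where does each reaction end?

What follows is electronic energy at ωB97M-V/def2-TZVP on geometries from B3LYP-D3(BJ)/def2-SVP in the gas phase wherever nothing else is named, with each barrier counted from the reactant at its lowest located minimum. On the barrier itself, from the methoxymethyl member to the acetyl member the barrier in electronic energy above the reactant at its lowest located minimum at ωB97M-V/def2-TZVP//B3LYP-D3(BJ)/def2-SVP in the gas phase goes up by 2.1 kcal/mol, from 23.2 kcal/mol to 25.3 kcal/mol.

Each member's transition state comes next, and C2-C5 is the bond to look at there, with C2 at one end of it. Charges are IAO charges and bond orders are Wiberg bond orders in the IAO basis, at B3LYP-D3(BJ)/def2-SVP. For this breaking bond and its carbonyl end, the two members are about the same in the share of its change in bond order that C2-C5 has made and the charge on C2, all at the transition state.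

The other end of the bond, C5, is the atom joined to C9 and to silicon. At this atom, the charge on C5 at the transition state of the acetyl member, -0.48 e, is more positive than that at the transition state of the methoxymethyl member, -0.51 e. Along the path from reactant to product, the transition state is central in both members.

Both members end as open-chain ketenes. At that end of the step, the reaction energy in electronic energy between the separate, relaxed molecules of the two sides at ωB97M-V/def2-TZVP//B3LYP-D3(BJ)/def2-SVP in the gas phase for the acetyl member, -1.0 kcal/mol, is higher than that for the methoxymethyl member, -2.5 kcal/mol.

How far does the effect on the barrier hang on the method? From the method that supplied the geometries, the barrier in electronic energy above the reactant at its lowest located minimum at B3LYP-D3(BJ)/def2-SVP in the gas phase for the acetyl member, 23.3 kcal/mol, is higher than that for the methoxymethyl member, 21.7 kcal/mol.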